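Notes to self on a fork. One reactant, `[H]/N=[C:6](\[CH3:2])[NH:8]C[CH:1]=[CH2:5]`, and two rival channels that share only two reacting atoms, C6 and N8. The skeleton: an amidine carbon C6 carrying an imine nitrogen, a methyl group and the amine nitrogen N8; N8 carries one hydrogen and an allyl chain that finishes in the C1-C5 double bond.

Channel 2, with labels: `[H]/N=[C:6](/[NH:8]CC=C)[CH3:2]>>C=CC[N:8]=[C:6]=N.[CH4:2]`. Here the methyl carbon C2 is cut off C6 and picks up H8 from N8. C2-H8 forms, N8-H8 breaks, C2-C6 breaks. The products are methane, `[CH4:2]`, and `C=CC[N:8]=[C:6]=N`, in which C6 is double-bonded to both nitrogens. The reacting atoms C2, C6, N8 and H8 form a ring of four atoms at the transition state.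

Channel 1, with labels: `[H]/N=[C:6](\C)[NH:8]C[CH:1]=[CH2:5]>>[H]/N=[C:6](\C)[CH2:5][C@@H:1]1C[NH:8]1`. The methyl group is a spectator here and the alkene does the work. C6-C5 forms, N8-C1 forms, N8-C6 breaks, and C1-C5 drops to a single bond. The product `[H]/N=[C:6](\C)[CH2:5][C@@H:1]1C[NH:8]1` is one molecule with a three-membered ring made of N8, C1 and the methylene carbon between them. The reacting atoms C6, N8, C1 and C5 again form a ring of four atoms at the transition state.

Questions to carry along: how stretched are the changing bonds at each saddle point, how far has each bond come, and how high is each barrier?

Geometry of channel 2 comes next. The optimised saddle point has 1.44 Å for C2-H8 and 1.28 Å for N8-H8 and 2.10 Å for C2-C6 at the transition state of channel 2. A definition is needed here: by bond order is meant the Wiberg bond order in the IAO basis, at B3LYP-D3(BJ)/def2-SVP on the data set's geometries. On progress, the three forming and breaking bonds have made 50% of their change in bond order on average at the transition state of channel 2. Among the individual bonds, C2-C6 is further along than C2-H8 at the transition state of channel 2.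

Now channel 1. Its saddle point shows C6-C5 measuring 1.91 Å at the transition state of channel 1. For the two bonds at nitrogen, N8-C1 at the transition state of channel 1, 1.64 Å, is longer than N8-C6, 1.55 Å. On progress, the three forming and breaking bonds have made 52% of their change in bond order on average at the transition state of channel 1. Bond by bond, C6-C5 is further along than N8-C6 at the transition state of channel 1, and at the transition state of channel 1, N8-C1 is further along than N8-C6.

Energies. Convention for these notes: what follows is electronic energy at B3LYP-D3/TZVP in the gas phase wherever nothing else is named, with each barrier counted from the reactant as the data set optimised it on its own. The energies are the RGD1 data set's own, at B3LYP-D3/TZVP; the set assigned each saddle point to its reaction with a trained classifier and reports no path followed from any of them at a DFT level; bond orders and charges are ours, at B3LYP-D3(BJ)/def2-SVP on the data set's geometries.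

How do the barriers compare? In the calculation, going from channel 1 to channel 2 raises the barrier in electronic energy at B3LYP-D3/TZVP in the gas phase (above the reactant as the data set optimised it on its own) by 8.8 kcal/mol, from 84.0 kcal/mol to 92.8 kcal/mol. The verdict: channel 1 has the lower barrier of the two channels told here.

What sets the two saddle points apart? On position, the transition state is central in both channels. On how evenly the bonds change, the synchronicity at the transition state of channel 1, 0.80, and that at the transition state of channel 2, 0.84, are about the same. On the two product sides, the reaction energy in electronic energy at B3LYP-D3/TZVP in the gas phase (between the molecules of the two sides, each as the data set optimised it on its own) on channel 1, 19.9 kcal/mol, is higher than that on channel 2, 17.6 kcal/mol.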